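`[H]/[O+]=C(/[C-:5]=[NH2+])[N:4]([CH:3]=C)[CH2-:8]`

Two bonds carry this step as drawn: C5-C3 forms and C3-N4 breaks. In the reactant `[H]/[O+]=C(/[C-:5]=[NH2+])[N:4]([CH:3]=C)[CH2-:8]`, N4 holds three carbon substituents: the vinyl group through C3, the methylene carbon C8 with its formal negative charge, and the carbon that bears the protonated oxygen. That same carbon is bonded to C5, itself drawn with a negative charge next to an iminium nitrogen. The vinyl group therefore moves from N4, across one intervening carbon, to C5. In the product `C=[CH:3]/[C:5](N)=C(/O)[N:4]=[CH2:8]` the formal charges are gone, C5 bears the vinyl group and an amino group, the protonated C=O and the iminium C=N drop to single bonds, and C8-N4 rises to a double bond, as does the bond from C5 to the oxygen-bearing carbon. At the saddle point the reacting atoms form a ring of four atoms.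

The saddle point and the minima on both sides of it were optimised at B3LYP-D3(BJ)/def2-SVP in the gas phase; every other level enters as a single point on those geometries. Two questions are then open. How high is the barrier for this vinyl shift? And how much does that number move when the level is changed while the geometries are kept?

A convention comes before any energy: what follows is electronic energy at B3LYP-D3(BJ)/def2-SVP in the gas phase wherever nothing else is named, with each barrier counted from the minimum at the reactant end of the path.

The shifts are taken in turn, beginning with the level that keeps the basis set of the optimisation. According to the calculation, going from B3LYP-D3(BJ)/def2-SVP to B3LYP/def2-SVP//B3LYP-D3(BJ)/def2-SVP, in electronic energy in the gas phase, moves the barrier, counted from the minimum at the reactant end of the path, by 0.3 kcal/mol, which counts as about the same. Next comes a level that differs in both parts of its name, and here going from B3LYP-D3(BJ)/def2-SVP to M06-2X/def2-TZVP//B3LYP-D3(BJ)/def2-SVP, in electronic energy in the gas phase, moves the barrier, counted from the minimum at the reactant end of the path, by 0.0 kcal/mol, which counts as about the same. For the remaining level, the calculation finds that going from B3LYP-D3(BJ)/def2-SVP to ωB97M-V/def2-TZVP//B3LYP-D3(BJ)/def2-SVP, in electronic energy in the gas phase, moves the barrier, counted from the minimum at the reactant end of the path, by 0.5 kcal/mol, which counts as about the same.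

With the shifts stated, the barriers themselves can be set out in that order of levels. The calculation shows that on the geometries optimised at B3LYP-D3(BJ)/def2-SVP, the saddle point's and those of the minima on both sides, the barrier in electronic energy above the minimum at the reactant end of the path in the gas phase comes to 21.5 kcal/mol at B3LYP-D3(BJ)/def2-SVP, 21.2 kcal/mol at B3LYP/def2-SVP, 21.5 kcal/mol at M06-2X/def2-TZVP and 21.0 kcal/mol at ωB97M-V/def2-TZVP.

What remains is the energy change between the two ends of the path. At the level of the optimisation the calculation gives a reaction energy in electronic energy between the minima at the two ends of the path at B3LYP-D3(BJ)/def2-SVP in the gas phase that comes to -55.3 kcal/mol. The single point with the same basis set gives a reaction energy in electronic energy between the minima at the two ends of the path at B3LYP/def2-SVP//B3LYP-D3(BJ)/def2-SVP in the gas phase that comes to -55.2 kcal/mol. The third level in the sequence yields a reaction energy in electronic energy between the minima at the two ends of the path at M06-2X/def2-TZVP//B3LYP-D3(BJ)/def2-SVP in the gas phase that comes to -55.3 kcal/mol. The fourth level yields a reaction energy in electronic energy between the minima at the two ends of the path at ωB97M-V/def2-TZVP//B3LYP-D3(BJ)/def2-SVP in the gas phase that comes to -56.0 kcal/mol.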